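I start from the drawing: `FC(F)(F)c1cccc([N:5]=[N+:6]=[N-:4])c1.C/[CH:1]=[CH:9]\C=O>>C[C@H:1]1[N:5](c2cccc(C(F)(F)F)c2)[N:6]=[N:4][C@H:9]1C=O`. N5 carries the benzene ring, and that ring bears a trifluoromethyl group. N5 is bonded to N6, and N6 to the terminal N4. In the other molecule, C1 carries a methyl group and C9 carries the aldehyde group. C1 and C9 share the double bond. As drawn, from left to right, this step is a 1,3-dipolar cycloaddition of an azide to an alkene. Two bonds must form, N5-C1 and N4-C9. C1-C9 drops to a single bond, and N5-N6 drops to a single bond.

At the saddle point the reacting atoms form a ring of five atoms, and the carbonyl group on C9 is s-cis. I take that saddle point and the minima on both sides as optimised at B3LYP-D3(BJ)/def2-SVP. Every other level here is a single point on those geometries. How high is the barrier? What is the reaction energy? And what does each other level give?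

Unless the sentence names something else, read every energy as electronic energy at B3LYP-D3(BJ)/def2-SVP in the gas phase and every barrier as measured from the separated molecules. The calculation gives a 10.9 kcal/mol barrier above the separated molecules, in electronic energy at B3LYP-D3(BJ)/def2-SVP in the gas phase. Beside it I write a reaction energy of -23.5 kcal/mol between the separate, relaxed molecules of the two sides, in electronic energy at B3LYP-D3(BJ)/def2-SVP in the gas phase.

Now I keep the functional and change the basis set. The step shows a 14.5 kcal/mol barrier above the separated molecules, in electronic energy at B3LYP-D3(BJ)/def2-TZVP//B3LYP-D3(BJ)/def2-SVP in the gas phase. For the two sides I note a reaction energy of -17.6 kcal/mol between the separate, relaxed molecules of the two sides, in electronic energy at B3LYP-D3(BJ)/def2-TZVP//B3LYP-D3(BJ)/def2-SVP in the gas phase. In electronic energy in the gas phase, the change from B3LYP-D3(BJ)/def2-SVP to B3LYP-D3(BJ)/def2-TZVP//B3LYP-D3(BJ)/def2-SVP raises the barrier, counted from the separated molecules, by 3.6 kcal/mol.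

Next comes a new functional, and I take the first basis set again. I write down a 14.8 kcal/mol barrier above the separated molecules, in electronic energy at ωB97X-D/def2-SVP//B3LYP-D3(BJ)/def2-SVP in the gas phase. Its partner is a reaction energy of -31.2 kcal/mol between the separate, relaxed molecules of the two sides, in electronic energy at ωB97X-D/def2-SVP//B3LYP-D3(BJ)/def2-SVP in the gas phase. In electronic energy in the gas phase, the change from B3LYP-D3(BJ)/def2-SVP to ωB97X-D/def2-SVP//B3LYP-D3(BJ)/def2-SVP raises the barrier, counted from the separated molecules, by 3.9 kcal/mol.

I hold that functional and change the basis set. The step now carries an 18.5 kcal/mol barrier above the separated molecules, in electronic energy at ωB97X-D/def2-TZVP//B3LYP-D3(BJ)/def2-SVP in the gas phase. Beside it stands a reaction energy of -25.4 kcal/mol between the separate, relaxed molecules of the two sides, in electronic energy at ωB97X-D/def2-TZVP//B3LYP-D3(BJ)/def2-SVP in the gas phase. In electronic energy in the gas phase, the change from B3LYP-D3(BJ)/def2-SVP to ωB97X-D/def2-TZVP//B3LYP-D3(BJ)/def2-SVP raises the barrier, counted from the separated molecules, by 7.6 kcal/mol.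

One more basis set with that functional. I note a 15.5 kcal/mol barrier above the separated molecules, in electronic energy at ωB97X-D/6-311+G(d,p)//B3LYP-D3(BJ)/def2-SVP in the gas phase. The two sides come to a reaction energy of -28.7 kcal/mol between the separate, relaxed molecules of the two sides, in electronic energy at ωB97X-D/6-311+G(d,p)//B3LYP-D3(BJ)/def2-SVP in the gas phase. In electronic energy in the gas phase, the change from B3LYP-D3(BJ)/def2-SVP to ωB97X-D/6-311+G(d,p)//B3LYP-D3(BJ)/def2-SVP raises the barrier, counted from the separated molecules, by 4.6 kcal/mol.

One level remains, with a third functional and a basis set of its own. The step has a 14.0 kcal/mol barrier above the separated molecules, in electronic energy at M06-2X/6-31G(d)//B3LYP-D3(BJ)/def2-SVP in the gas phase. I close the pair with a reaction energy of -31.8 kcal/mol between the separate, relaxed molecules of the two sides, in electronic energy at M06-2X/6-31G(d)//B3LYP-D3(BJ)/def2-SVP in the gas phase. In electronic energy in the gas phase, the change from B3LYP-D3(BJ)/def2-SVP to M06-2X/6-31G(d)//B3LYP-D3(BJ)/def2-SVP raises the barrier, counted from the separated molecules, by 3.1 kcal/mol.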